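Read the two partners as drawn. The diene is `CC(=O)O/[CH:8]=[CH:1]/[CH:9]=[CH2:2]`: a chain of four carbons, C8, C1, C9 and C2, with double bonds at C1-C8 and C2-C9 and a single bond at C9-C1. The ester group hangs on C8 through its oxygen, and C2 is a methylene end. C1 and C9 carry only hydrogen. The dienophile is `N#C/[CH:5]=[CH:7]/Cl`: two carbons, C5 and C7, joined by a double bond, with the cyano group on C5 and the chlorine on C7. The two groups are trans across that bond.

Part of the bond change is common to every path. C1-C8, C2-C9 and C5-C7 each drop to a single bond, C9-C1 rises to a double bond, and the reacting atoms form a ring of six atoms at the transition state. Two new bonds close that ring, and here comes the fork, as the dienophile can sit either way round. In the meta pairing C2-C5 and C8-C7 form, which leaves the ester carbon bonded to the chlorine carbon. In the ortho pairing C2-C7 and C8-C5 form, which leaves the ester carbon bonded to the cyano carbon. Each pairing comes in two versions with the same bonds, named endo and exo and told apart by the stereochemistry of the product. There are four paths: exo meta, endo meta, endo ortho and exo ortho. One of them written out in full is `CC(=O)O/[CH:8]=[CH:1]/[CH:9]=[CH2:2].N#C/[CH:5]=[CH:7]/Cl>>CC(=O)O[C@H:8]1[CH:1]=[CH:9][CH2:2][C@H:5](C#N)[C@H:7]1Cl`.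

Before any number, here is what the forecaster reasoned from the structures. The forecaster reasoned that the oxygen on C8 would be a donor. It mistakenly thought that C8 would then carry the largest coefficient in the filled orbital of the diene, whereas a donor on C8 puts that coefficient on the far end, C2. The forecaster judged that the cyano group would be the strong acceptor and that chlorine would be only a weak activator. The forecaster expected that the best electronic match would place the donor carbon next to the acceptor-bearing carbon, which would be the ortho pairing. The meta pairing would lose that match, and both meta paths should sit above both ortho paths. The forecaster argued that the cyano group tucked under the diene would gain a stabilizing overlap of the two pi systems. It expected that the endo approach would lie slightly below the exo approach within each pairing.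

On energies, unless something else is named, an energy here is an electronic energy at ωB97M-V/def2-TZVP on geometries from B3LYP-D3(BJ)/def2-SVP in the gas phase, and a barrier is counted from the separated molecules. For the four barriers, the blind forecast that the barriers would rise in the order the endo ortho path, the exo ortho path, the endo meta path and the exo meta path does not hold: in rising order of the barrier in electronic energy above the separated molecules at ωB97M-V/def2-TZVP//B3LYP-D3(BJ)/def2-SVP in the gas phase: the endo ortho path, 18.0 kcal/mol, and the exo meta path, 18.9 kcal/mol, about the same; the exo ortho path, 20.0 kcal/mol, and the endo meta path, 20.1 kcal/mol, about the same.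

Now each transition state in turn; for how far each bond has come, the bond orders are of Wiberg's kind, in the IAO basis, at B3LYP-D3(BJ)/def2-SVP.

The exo meta path leads to `CC(=O)O[C@H:8]1[CH:1]=[CH:9][CH2:2][C@H:5](C#N)[C@H:7]1Cl`, and there C2-C5 at the transition state of the exo meta path, 2.29 Å, is longer than C8-C7, 2.20 Å. C2-C5 has covered 34% of the way to its product bond order at the transition state of the exo meta path, and C8-C7 has covered 38% of the way to its product bond order. Reading the bond orders, C8-C7 and C2-C5 are about equally far along at the transition state of the exo meta path.

The endo meta path leads to `CC(=O)O[C@H:8]1[CH:1]=[CH:9][CH2:2][C@@H:5](C#N)[C@@H:7]1Cl`, where C2-C5 at the transition state of the endo meta path, 2.25 Å, and C8-C7, 2.23 Å, are about the same. C2-C5 has covered 36% of the way to its product bond order at the transition state of the endo meta path, and C8-C7 has covered 36% of the way to its product bond order. At the transition state of the endo meta path, C8-C7 and C2-C5 are about equally far along.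

The endo ortho path goes to `CC(=O)O[C@@H:8]1[CH:1]=[CH:9][CH2:2][C@@H:7](Cl)[C@@H:5]1C#N`, with its own pair of new bonds: C2-C7 at the transition state of the endo ortho path, 2.13 Å, is shorter than C8-C5, 2.39 Å. C2-C7 has covered 42% of the way to its product bond order at the transition state of the endo ortho path, and C8-C5 has covered 28% of the way to its product bond order.

The exo ortho path goes to `CC(=O)O[C@@H:8]1[CH:1]=[CH:9][CH2:2][C@H:7](Cl)[C@H:5]1C#N`, and here C8-C5 at the transition state of the exo ortho path, 2.47 Å, is longer than C2-C7, 2.10 Å. C2-C7 has covered 43% of the way to its product bond order at the transition state of the exo ortho path, and C8-C5 has covered 25% of the way to its product bond order. At the transition state of the exo ortho path, C2-C7 is further along than C8-C5.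

Taking the four saddle points as a set, the transition state is early in all four paths.

Past the saddle point, the calculation ends with a reaction energy on the exo meta path of -47.6 kcal/mol in electronic energy between the separate, relaxed molecules of the two sides at ωB97M-V/def2-TZVP//B3LYP-D3(BJ)/def2-SVP in the gas phase. Beside it stands a reaction energy on the endo meta path of -46.9 kcal/mol in electronic energy between the separate, relaxed molecules of the two sides at ωB97M-V/def2-TZVP//B3LYP-D3(BJ)/def2-SVP in the gas phase. Next comes a reaction energy on the endo ortho path of -48.5 kcal/mol in electronic energy between the separate, relaxed molecules of the two sides at ωB97M-V/def2-TZVP//B3LYP-D3(BJ)/def2-SVP in the gas phase. Then there is a reaction energy on the exo ortho path of -47.4 kcal/mol in electronic energy between the separate, relaxed molecules of the two sides at ωB97M-V/def2-TZVP//B3LYP-D3(BJ)/def2-SVP in the gas phase.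

Back to the barriers, now as gaps. Within the endo paths, the barrier in electronic energy above the separated molecules at ωB97M-V/def2-TZVP//B3LYP-D3(BJ)/def2-SVP in the gas phase of the endo meta path lies 2.1 kcal/mol above that of the endo ortho path. Within the ortho paths, the barrier in electronic energy above the separated molecules at ωB97M-V/def2-TZVP//B3LYP-D3(BJ)/def2-SVP in the gas phase of the exo ortho path lies 2.0 kcal/mol above that of the endo ortho path. The whole series spans a range of 2.1 kcal/mol between the lowest and the highest value of the barrier in electronic energy above the separated molecules at ωB97M-V/def2-TZVP//B3LYP-D3(BJ)/def2-SVP in the gas phase in the series. For the remaining pair, the barrier in electronic energy above the separated molecules at ωB97M-V/def2-TZVP//B3LYP-D3(BJ)/def2-SVP in the gas phase of the endo ortho path and that of the exo meta path lie 0.9 kcal/mol apart, which counts as about the same. The endo ortho path and the exo meta path lie too close to name a winner.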